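`COC(=O)[C:2]1=[CH:7]C[CH:5]=[CH:3]1.FC(F)(F)[CH:4]=[O:9]`

I start with the drawings. The diene `COC(=O)[C:2]1=[CH:7]C[CH:5]=[CH:3]1` is a five-membered carbon ring. The ester group sits on C2, inside the diene, and the two diene ends are C7 and C5, linked through the ring methylene. The partner is an aldehyde, with the carbonyl carbon C4 and the oxygen O9. In one member it is `[O:9]=[CH:4]C(F)(F)F`, in the other `C[CH:4]=[O:9]`. Those two aldehydes are the whole difference: a trifluoromethyl group or a methyl group on C4.

Now the bonds. C7-C4 forms. C5-O9 forms. C4-O9 drops to a single bond. Inside the ring, C7-C2 and C3-C5 drop to single bonds, and C2-C3 rises to a double bond. The varied group therefore stands directly on C4, an atom that gains a bond.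

I fix my questions now. How high is the barrier in each member? How far has each new bond come at the transition state? What charge sits on C4? Where does the step end?

Energies come next, and I settle their convention: the level is ωB97M-V/def2-TZVP//B3LYP-D3(BJ)/def2-SVP in the gas phase and the energies are given in electronic energy, unless something else is named; a barrier is counted from the separated molecules. The members are compared by their exo transition states, and the endo ones are left out. For this pair, Going from the methyl member to the trifluoromethyl member lowers the barrier in electronic energy above the separated molecules at ωB97M-V/def2-TZVP//B3LYP-D3(BJ)/def2-SVP in the gas phase by 9.2 kcal/mol, from 23.3 kcal/mol to 14.1 kcal/mol.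

I go to the two transition states. My terms for them: charges are IAO charges and bond orders are Wiberg bond orders in the IAO basis, at B3LYP-D3(BJ)/def2-SVP. The group is attached to C4, and C4 is one end of C7-C4. I take that bond now, along with the atoms C7, C5 and O9. The two members are about the same in the share of its change in bond order that C7-C4 has made, the charge on C7, the charge on C5 and the charge on O9, all at the transition state.

The other new bond is C5-O9. How far has it come in each member? The share of its change in bond order that C5-O9 has made at the transition state of the trifluoromethyl member, 30%, is smaller than that at the transition state of the methyl member, 36%.

Which new bond is further along within each member? At the transition state of the methyl member, C7-C4 is further along than C5-O9, and at the transition state of the trifluoromethyl member, C5-O9 is less advanced than C7-C4.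

Back to C4, the atom that carries the group. What charge does it have? The charge on C4 at the transition state of the methyl member, 0.16 e, is more positive than that at the transition state of the trifluoromethyl member, 0.10 e.

Where do the two saddle points stand on their paths? The transition state is central in both members.

Next I read the products. Each has a methylene bridge between C5 and C7, a ring closed through C4 and O9, and its double bond between C2 and C3. How far down does each step end? The reaction energy in electronic energy between the separate, relaxed molecules of the two sides at ωB97M-V/def2-TZVP//B3LYP-D3(BJ)/def2-SVP in the gas phase for the methyl member, -11.5 kcal/mol, is higher than that for the trifluoromethyl member, -20.7 kcal/mol.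

Last, I go back to the barriers once more. The barrier in electronic energy above the separated molecules at B3LYP-D3(BJ)/def2-SVP in the gas phase for the trifluoromethyl member, 8.8 kcal/mol, is lower than that for the methyl member, 19.4 kcal/mol.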